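`O=C[C:5]#[N+:8][S-:6].CO[C:3]1=[CH:2]CCCC1=O`

Here on the board are the bonds we have to make, C5-C3 and S6-C2, in the labelled reaction `O=C[C:5]#[N+:8][S-:6].CO[C:3]1=[CH:2]CCCC1=O>>CO[C@@:3]12C(=O)CCC[C@@H:2]1[S:6][N:8]=[C:5]2C=O`. We read the left-hand molecule along its chain: S6 sits on N8, N8 sits on C5, and C5 carries the formyl group. S6 bears the formal negative charge and N8 the formal positive one. The right-hand molecule is a six-membered ring with a ketone. C3 carries the methoxy group and stands beside the ketone carbon, while C2 is its ring neighbour with one hydrogen.

No single bond comes apart in the drawing. C3-C2 drops to a single bond, and C5-N8 is drawn triple on the left and double on the right. The new ring runs through C3, C2, S6, N8 and C5, which makes five atoms, and it shares C3-C2 with the six-membered ring.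

The step drawn here, read from left to right, is a 1,3-dipolar cycloaddition of a nitrile sulfide to an alkene.

We have one saddle point for this step, and we want to know how high it stands and how far that number differs from level to level. The saddle point and the minima on both sides were optimised at B3LYP-D3(BJ)/def2-SVP, and each other level is a single point on those geometries. We fix our convention now: what follows is electronic energy at B3LYP-D3(BJ)/def2-SVP in the gas phase wherever nothing else is named, with each barrier counted from the separated molecules.

Let us take the shifts before the barriers, beginning with the other basis set under the same functional. In electronic energy in the gas phase, the change from B3LYP-D3(BJ)/def2-SVP to B3LYP-D3(BJ)/6-31G(d)//B3LYP-D3(BJ)/def2-SVP moves the barrier, counted from the separated molecules, by 0.4 kcal/mol, which counts as about the same. Next comes another functional on the same basis set. In electronic energy in the gas phase, the change from B3LYP-D3(BJ)/def2-SVP to PBE0-D3(BJ)/def2-SVP//B3LYP-D3(BJ)/def2-SVP moves the barrier, counted from the separated molecules, by 0.6 kcal/mol, which counts as about the same. The remaining level differs in functional and basis set alike. In electronic energy in the gas phase, the change from B3LYP-D3(BJ)/def2-SVP to M06-2X/def2-TZVP//B3LYP-D3(BJ)/def2-SVP raises the barrier, counted from the separated molecules, by 6.8 kcal/mol.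

Now we write the barriers themselves beside one another, in that same order. The calculation starts us with a barrier of 3.8 kcal/mol in electronic energy above the separated molecules at B3LYP-D3(BJ)/def2-SVP in the gas phase. Beneath it we write a barrier of 3.5 kcal/mol in electronic energy above the separated molecules at B3LYP-D3(BJ)/6-31G(d)//B3LYP-D3(BJ)/def2-SVP in the gas phase. The next line on the board holds a barrier of 3.2 kcal/mol in electronic energy above the separated molecules at PBE0-D3(BJ)/def2-SVP//B3LYP-D3(BJ)/def2-SVP in the gas phase. The last line holds a barrier of 10.6 kcal/mol in electronic energy above the separated molecules at M06-2X/def2-TZVP//B3LYP-D3(BJ)/def2-SVP in the gas phase.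

What about the two ends of the step, the starting molecules and the fused product? We begin again at the geometry's own level, with a reaction energy in electronic energy between the separate, relaxed molecules of the two sides at B3LYP-D3(BJ)/def2-SVP in the gas phase that comes to -41.9 kcal/mol. The second entry is a reaction energy in electronic energy between the separate, relaxed molecules of the two sides at B3LYP-D3(BJ)/6-31G(d)//B3LYP-D3(BJ)/def2-SVP in the gas phase that comes to -43.3 kcal/mol. Then we have a reaction energy in electronic energy between the separate, relaxed molecules of the two sides at PBE0-D3(BJ)/def2-SVP//B3LYP-D3(BJ)/def2-SVP in the gas phase that comes to -50.5 kcal/mol. We close the column with a reaction energy in electronic energy between the separate, relaxed molecules of the two sides at M06-2X/def2-TZVP//B3LYP-D3(BJ)/def2-SVP in the gas phase that comes to -44.9 kcal/mol.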